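The forecaster's first thought on seeing the structures went to the two hydrogens that change places in `C[C:7](C)=[CH2:6].N[NH:5][CH3:3]>>C[CH:7](C)[CH3:6].N[N:5]=[CH2:3]`. Partner A is `[CH3:3][NH:5]N`, which bears C3, H3, N5 and H5, and partner B is `[CH2:6]=[C:7](C)C`, which bears C6 and C7. C3 is the methyl carbon of partner A and bears H3, while N5 bears H5 and the amino group. In partner B, C7 carries two methyl groups and C6 is the methylene end. Two bonds form, C7-H3 and C6-H5, and two break, H3-C3 and H5-N5. C3-N5 rises to a double bond and C7-C6 drops to a single bond. Six atoms, C6, C7, H3, C3, N5 and H5, make up the ring of the transition state.

The forecaster pictured a concerted double transfer that would hand both hydrogens to partner B. The forecaster reasoned that H5 on nitrogen would be the more protic of the two. It reasoned that H3 on the methyl carbon would behave more like a hydride. The forecaster expected the transfer of H5 to run ahead of the other. H5-N5 should therefore be well stretched at the saddle point, and C7-H3 should still be rather long and only partly formed. The forecaster argued that the amino group on N5 would push electron density into the new nitrogen-carbon double bond. That push should lower the cost of breaking the bond at C3. The forecaster mistook this methyl carbon-hydrogen bond, which is α to nitrogen, for an unactivated one, and judged that breaking it would still be expensive. The barrier should nevertheless stay below the regime of simple bond homolysis. The forecaster expected a central transition state.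

For the energies, the level is ωB97M-V/def2-TZVP//B3LYP-D3(BJ)/def2-SVP in the gas phase and the energies are given in electronic energy, unless something else is named; a barrier is counted from the complex of the two partners. The barrier in electronic energy above the complex of the two partners in the gas phase, always with the saddle point and the minima on both sides as optimised at B3LYP-D3(BJ)/def2-SVP, comes to 38.4 kcal/mol at B3LYP-D3(BJ)/def2-SVP, 48.1 kcal/mol at M06-2X/def2-TZVP and 48.6 kcal/mol at ωB97M-V/def2-TZVP. The blind forecast of 42.0 kcal/mol for the barrier in electronic energy above the complex of the two partners at ωB97M-V/def2-TZVP//B3LYP-D3(BJ)/def2-SVP in the gas phase came out 6.6 kcal/mol too low. The overall energy balance comes to a reaction energy of -8.9 kcal/mol in electronic energy between the minima at the two ends of the path at ωB97M-V/def2-TZVP//B3LYP-D3(BJ)/def2-SVP in the gas phase. The next question is what the climb costs each molecule. On deforming the two partners, the electronic distortion energy of partner A at B3LYP-D3(BJ)/def2-SVP in the gas phase, 48.3 kcal/mol, is larger than that of partner B, 17.2 kcal/mol. Against this cost stands an electronic interaction energy of -32.7 kcal/mol between the two distorted partners at the transition state at B3LYP-D3(BJ)/def2-SVP in the gas phase. The frontier orbitals of the two partners offer two possible pairings, and the gap from the HOMO of partner A to the LUMO of partner B at B3LYP-D3(BJ)/def2-SVP, 6.5 eV, is smaller than the gap from the HOMO of partner B to the LUMO of partner A at B3LYP-D3(BJ)/def2-SVP, 8.0 eV.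

The geometry of the transferring hydrogens comes next. At carbon C7 the optimised structure has a C7-H3 distance of 1.55 Å at the transition state, set against a C7-H3 distance of 1.11 Å at the product end of the path. The blind forecast of 1.50 Å for C7-H3 at the transition state came out 0.05 Å too short, which counts as a hit. At nitrogen the computed structure has an H5-N5 distance of 1.39 Å, set against an H5-N5 distance of 1.02 Å at the reactant end of the path. The blind forecast of 1.28 Å for H5-N5 at the transition state came out 0.11 Å too short. The remaining two bonds to hydrogen appear in the same structure with a C6-H5 distance of 1.30 Å and an H3-C3 distance of 1.25 Å.

Lengths alone leave open how far each bond has travelled, and a second yardstick helps here: by bond order is meant the Wiberg bond order in the IAO basis, by charge the IAO charge, at B3LYP-D3(BJ)/def2-SVP. Bond by bond, the bond order of C6-H5 at the transition state, 0.53, is larger than that of C7-H3, 0.30, and the bond order of H3-C3 at the transition state, 0.63, is larger than that of H5-N5, 0.39. The two bonds between carbon and nitrogen or carbon and carbon carry a C3-N5 bond order of 1.27 at the transition state and a C7-C6 bond order of 1.30. Expressed as progress for the bonds at H5, C6-H5 has made 55% of its change in bond order, and H5-N5 has made 57% of its change in bond order. For the bonds at H3, C7-H3 has made 33% of its change in bond order, and H3-C3 has made 33% of its change in bond order. C6-H5 is further along than C7-H3 at the transition state, and H5-N5 is further along than H3-C3 at the transition state. On average the four forming and breaking bonds stand at 44% of their change in bond order at the transition state, and the calculation reports a synchronicity of 0.83 at the transition state. The path has a single stage. The blind forecast that the transition state would be central holds: the transition state is central.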